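Before any number is trusted, what do the drawn structures say? The reactant `N#C[C@H]([NH2:1])[CH:8]1C[CH2:3]1` carries an amino group, N1, and a cyano group on one stereocentre. Next to that carbon sits C8, a member of a cyclopropane ring that also contains the methylene C3, and C8 bears the hydrogen H8. The product `N#C[C@@H]1[NH2+:1][C-:8]1C[CH3:3]` has a different three-membered ring: N1 is now joined to C8, N1 is drawn with a positive formal charge and C8 with a negative one, and an ethyl group hangs on C8.

Four bonds have to change in this step. N1-C8 forms, and with it the new ring closes. C8-C3 breaks, which opens the cyclopropane. C8-H8 breaks and C3-H8 forms, so the hydrogen passes from the ring carbon to the methylene end, which becomes the methyl end of the ethyl group.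

What must be fixed before an energy can be quoted at all? As convention, the level is B3LYP-D3(BJ)/def2-SVP in the gas phase and the energies are given in electronic energy, unless something else is named; a barrier is counted from the minimum at the reactant end of the path. The saddle point and the minima on both sides were optimised at that level; each further level is a single point on those geometries.

Now the sceptic's questions. How high is the barrier of this step? Does the number stay put when the level changes, and if it moves, which way and by how much?

The shifts come before the barriers. The calculation gives that going from B3LYP-D3(BJ)/def2-SVP to M06-2X/def2-TZVP//B3LYP-D3(BJ)/def2-SVP, in electronic energy in the gas phase, moves the barrier, counted from the minimum at the reactant end of the path, by 0.1 kcal/mol, which counts as about the same. For the next level, the calculation gives that going from B3LYP-D3(BJ)/def2-SVP to ωB97M-V/def2-TZVP//B3LYP-D3(BJ)/def2-SVP, in electronic energy in the gas phase, lowers the barrier, counted from the minimum at the reactant end of the path, by 2.7 kcal/mol.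

What, then, are the barriers behind these shifts, taken in the same order of levels? At the geometry's own level the calculation gives a 72.5 kcal/mol barrier in electronic energy above the minimum at the reactant end of the path at B3LYP-D3(BJ)/def2-SVP in the gas phase. The first single point gives a 72.4 kcal/mol barrier in electronic energy above the minimum at the reactant end of the path at M06-2X/def2-TZVP//B3LYP-D3(BJ)/def2-SVP in the gas phase. The second single point gives a 69.7 kcal/mol barrier in electronic energy above the minimum at the reactant end of the path at ωB97M-V/def2-TZVP//B3LYP-D3(BJ)/def2-SVP in the gas phase.

And where does the product minimum lie against the reactant minimum? At the geometry's own level the calculation gives a reaction energy of 55.6 kcal/mol in electronic energy between the minima at the two ends of the path at B3LYP-D3(BJ)/def2-SVP in the gas phase. The first single point gives a reaction energy of 57.0 kcal/mol in electronic energy between the minima at the two ends of the path at M06-2X/def2-TZVP//B3LYP-D3(BJ)/def2-SVP in the gas phase. The second single point gives a reaction energy of 56.4 kcal/mol in electronic energy between the minima at the two ends of the path at ωB97M-V/def2-TZVP//B3LYP-D3(BJ)/def2-SVP in the gas phase.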